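`C[C:6](=[CH2:4])[C:3](F)=[CH2:1].c1coc([CH:2]=[O:5])n1`

One group separates the two reactions: the substituent on C3 of the diene is a fluorine atom in the fluoro member and a methoxy group in the methoxy member. The fluoro reaction, with its atoms labelled, is `C[C:6](=[CH2:4])[C:3](F)=[CH2:1].c1coc([CH:2]=[O:5])n1>>C[C:6]1=[C:3](F)[CH2:1][C@H:2](c2ncco2)[O:5][CH2:4]1`. The methoxy member starts from the labelled diene `CO[C:3]([C:6](C)=[CH2:4])=[CH2:1]` and the same aldehyde, `O=Cc1ncco1`, and ends at `COC1=C(C)CO[C@H](c2ncco2)C1`.

Read the labels with care. C1 and C4 are the two ends of the diene, C2 is the aldehyde carbon and O5 the aldehyde oxygen. C1-C2 forms and C4-O5 forms, and C3-C6 rises to a double bond in the same step, while C1-C3, C4-C6 and C2-O5 drop to single bonds. The product holds a six-membered ring. The group that varies stands on C3, an atom that takes neither new bond itself, right next to C1, which takes one of them.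

What has to be known, then? How high is the barrier in each member? And what differs between the two transition states, once the barriers are in hand? A comparison needs a common footing: here the level is ωB97M-V/def2-TZVP//B3LYP-D3(BJ)/def2-SVP in the gas phase, energies are told in electronic energy and a barrier is measured from the separated molecules, save where something else is named. In the calculation, from the fluoro member to the methoxy member the barrier in electronic energy above the separated molecules at ωB97M-V/def2-TZVP//B3LYP-D3(BJ)/def2-SVP in the gas phase goes down by 3.4 kcal/mol, from 21.6 kcal/mol to 18.2 kcal/mol.

That is a difference in energy, and it says nothing yet about structure. For the structures, bond orders are Wiberg bond orders in the IAO basis and charges are IAO charges, at B3LYP-D3(BJ)/def2-SVP. Where on the path do the two saddle points stand? The transition state is central in both members.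

The bond to ask about next is C1-C2, whose carbon end C1 stands beside the varied group. How far has it come, set against C4-O5? At the transition state of the methoxy member, C1-C2 is further along than C4-O5. How evenly do the two bonds change in each member? The synchronicity at the transition state of the fluoro member, 0.90, is larger than that at the transition state of the methoxy member, 0.72. And the overall progress, along with the charges at the carbon ends of C1-C2? The two members are about the same in the mean share of their change in bond order that the two forming bonds have made, the charge on C1 and the charge on C2, all at the transition state.

Where does the step end? The reaction energy in electronic energy between the separate, relaxed molecules of the two sides at ωB97M-V/def2-TZVP//B3LYP-D3(BJ)/def2-SVP in the gas phase for the methoxy member, -25.8 kcal/mol, is higher than that for the fluoro member, -28.5 kcal/mol. Is the gap in barriers tied to one energy method? A second set of computed energies is available, and there the barrier in electronic energy above the separated molecules at B3LYP-D3(BJ)/def2-SVP in the gas phase for the methoxy member, 13.2 kcal/mol, is lower than that for the fluoro member, 16.4 kcal/mol.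

That leaves the atoms of the other new bond, C4 and O5. What charge does each carry? The charge on C4 at the transition state of the fluoro member, -0.12 e, is more positive than that at the transition state of the methoxy member, -0.15 e. The charge on O5 at the transition state of the methoxy member, -0.49 e, is more negative than that at the transition state of the fluoro member, -0.44 e.

Does the charge on O5 go along with the barrier here?

In this pair the lower barrier in electronic energy above the separated molecules at ωB97M-V/def2-TZVP//B3LYP-D3(BJ)/def2-SVP in the gas phase goes with the more negative charge on O5 at the transition state.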